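`c1coc(C/[C:3](=[O+:9]/[O-:7])[CH2:4]c2ncco2)n1`

The central carbon C3 of the carbonyl oxide `[O-:7][O+:9]=[C:3](Cc1ncco1)[CH2:4]c1ncco1` carries two identical arms, each a methylene group bearing an oxazole ring. Each of these rings has five members, among them one oxygen and one nitrogen, and is attached through the carbon that stands between those two heteroatoms. One of the methylene carbons is labelled C4, and one of its two hydrogens is named H4. C3 is doubly bonded to O9, which carries a formal positive charge, and O9 is singly bonded to the terminal O7, which carries a formal negative charge. The reaction as drawn is `c1coc(C/[C:3](=[O+:9]/[O-:7])[CH2:4]c2ncco2)n1>>c1coc(C/[C:3]([O:9][OH:7])=[CH:4]/c2ncco2)n1`. The step drawn here, read from left to right, is a 1,4-shift of a hydrogen from the syn alkyl group of a carbonyl oxide to its end oxygen. The product, `[OH:7][O:9]/[C:3](=[CH:4]\c1ncco1)Cc1ncco1`, is an alkenyl hydroperoxide and has no formal charges. On the product side H4-O7 is a new bond and H4-C4 is gone: H4 passes from C4 to O7. C4-C3 rises to a double bond, and C3-O9 drops to a single bond. In the product, C3 is bonded to C4, O9 and the methylene carbon of the second arm. C4 is now an alkene carbon and bears one hydrogen and its oxazole ring. O7 is the hydroxyl oxygen of the hydroperoxide group, bonded to O9 and the former H4. The two carbons attached to C3 are equivalent in connectivity in the reactant and differ in the product, where C4 is doubly bonded to C3 and the other carbon is singly bonded to it. By reaction energy is meant the difference between the reactant and the product, each at its lowest located minimum; both levels are run on one set of geometries, from B3LYP-D3(BJ)/def2-SVP; electronic energies in the gas phase are used throughout. For this step the calculation gives a reaction energy of -25.5 kcal/mol at M06-2X/def2-TZVP and of -23.3 kcal/mol at ωB97M-V/def2-TZVP, a shift of +2.2 kcal/mol. In this class, with 62 steps counted, the same change of level shifts the reaction energy by +1.7 kcal/mol in the median, by +1.3 kcal/mol to +2.2 kcal/mol in eight of ten; this step is among those counted and lies at the upper end of that span. With a further step of this class in hand, add 1.7 kcal/mol to the value at M06-2X/def2-TZVP, and the result estimates its reaction energy at ωB97M-V/def2-TZVP, allowing 0.5 kcal/mol (how far the span above reaches from its median); the margin tells how well the one level can stand in for the other in this class, not how accurate either is. Applied to this step, the rule turns -25.5 kcal/mol into -23.8 kcal/mol (plus 1.7 kcal/mol); the calculation at ωB97M-V/def2-TZVP has -23.3 kcal/mol, 0.5 kcal/mol away, inside the margin.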